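`C=[CH:8]C.[H]/N=[CH:6]/[O:5]C`

The ring of reacting atoms at the saddle point has four members, C8, H8, O5 and C6, and it belongs to the step `C=[CH:8]C.[H]/N=[CH:6]/[O:5]C>>C[OH:5].[H]/N=[CH:6]/[C:8](=C)C`. A carbon-carbon bond forms, a hydrogen-oxygen bond forms, a carbon-hydrogen bond breaks and a carbon-oxygen bond breaks: this pattern the step shares with the other members of its class, steps that start from two molecules, all from a public data set, all recomputed at one level. The class takes in which changing bonds share an atom and leaves out all else in a structure; in size the members go up to 10 non-hydrogen atoms. One starting molecule is propene. Its central carbon, C8, carries the hydrogen H8, a methyl group and a double bond to a methylene end. The other starting molecule is methyl formimidate. Its central carbon, C6, carries one hydrogen, a double bond to a nitrogen that bears a hydrogen of its own, and a single bond to O5, and O5 carries a methyl group on its other side. Each molecule loses one bond to a reacting atom: C8-H8 breaks in propene, and C6-O5 breaks in methyl formimidate. The new bonds join the two fragments crosswise: O5-H8 forms between the oxygen and the hydrogen, and C6-C8 forms between the two carbons. The product side holds methanol, in which O5 now bears the former H8 and the methyl group, and an imine in which C6 now bears C8 in the place of O5, while C8 bears C6 in the place of H8. One level throughout, B3LYP-D3(BJ)/def2-SVP, gas phase, geometries and harmonic frequencies included; in this class two molecules meet at the saddle point; each barrier is taken from the separated molecules. The energy that vibrations keep at absolute zero, the zero-point energy, differs between starting point and saddle point: that difference is added to the electronic barrier. -3.5 kcal/mol: that is the correction of this step, whose barrier is 78.6 kcal/mol in electronic energy and 75.1 kcal/mol with zero-point energy. The class is counted over 71 steps: their median correction is -3.0 kcal/mol, and four in five of them fall between -4.0 kcal/mol and -2.1 kcal/mol; the step told here lies inside that range. The rule to carry over: electronic barrier less 3.0 kcal/mol gives the barrier with zero-point energy, within 1.0 kcal/mol for at least four in five counted steps. What the median correction gives here, 75.6 kcal/mol, misses the computed 75.1 kcal/mol by 0.5 kcal/mol: inside the margin.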